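`O=[C:3]=[CH:8]Br.C1C[CH:7]=[CH:4]1`

Take the bonds C8-C7 and C3-C4 and look for them in `O=[C:3]=[CH:8]Br.C1C[CH:7]=[CH:4]1>>O=[C:3]1[C@H:8](Br)[C@@H:7]2CC[C@H:4]12`: neither stands on the left, and both stand on the right. The step drawn here, read from left to right, is a [2+2] cycloaddition of a ketene with an alkene to a cyclobutanone. What do you have on the left? One molecule is bromoketene, with the bromine atom on C8, and C3 is the ketene carbon that bears the oxygen. The other is cyclobutene, a four-membered ring whose double bond is C4-C7. What do you have on the right? One molecule, with a cyclobutanone ring of C3, C8, C7 and C4 fused along C4-C7 to a second four-membered ring. And what is gone? No bond breaks outright, but C8-C3 drops to a single bond, and C4-C7 drops to a single bond. In the product, C3 is the ketone carbon. C8 is a stereocentre bearing the bromine atom, and you see C7 and C4 drawn as stereocentres too.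

Throughout this class two molecules become one; each reaction energy is the difference between the separate, relaxed molecules of the two sides: what the product side has, less what the reactant side has; geometries, harmonic frequencies and energies are all computed at B3LYP-D3(BJ)/def2-SVP in the gas phase. This step's reaction energy: -38.6 kcal/mol in electronic energy, -34.3 kcal/mol with zero-point energy; the correction is +4.3 kcal/mol. Zero-point energy is what vibrations hold even at absolute zero; two molecules end as one, so free motion has turned into further vibrations, and the product side holds more zero-point energy. Over 22,029 computed steps of every class in which two molecules become one (up to 28 non-hydrogen atoms), +4.5 kcal/mol is the median correction, and from +3.4 kcal/mol to +5.6 kcal/mol lie four in five; where no class is known, add 4.5 kcal/mol to the electronic reaction energy and keep a margin of 1.1 kcal/mol. That count is mostly of cycloadditions, though, and a whole class of any kind can lie outside its margin. The 85 steps counted for this class have their median correction at +4.1 kcal/mol, and four in five of the corrections lie between +3.5 kcal/mol and +5.0 kcal/mol; the step told here stands inside that range. The reaction energy with zero-point energy of a further step of this class is estimated by its electronic reaction energy plus 4.1 kcal/mol, the margin being 0.9 kcal/mol, that range's farthest reach from its median; such a margin covers the correction alone and says nothing of how accurate either reaction energy is. For this step the count of molecules alone leads to -34.1 kcal/mol, the calculation to -34.3 kcal/mol: a gap of 0.2 kcal/mol, inside the count's margin of 1.1 kcal/mol. Worked with the class's median, -38.6 kcal/mol plus 4.1 kcal/mol comes to -34.5 kcal/mol, 0.2 kcal/mol from the computed -34.3 kcal/mol, inside the class's margin of 0.9 kcal/mol; the two estimates are equally close.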